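`[CH2:8]=[S+:5][O-:1].C[C:6](C)=[CH:7]c1ccncc1`

The ring to watch is the five-membered one of the product, made up of C6, C8, S5, O1 and C7, and the step that closes it is drawn as `[CH2:8]=[S+:5][O-:1].C[C:6](C)=[CH:7]c1ccncc1>>C[C:6]1(C)[CH2:8][S:5][O:1][C@H:7]1c1ccncc1`. As drawn, from left to right, this step is a 1,3-dipolar cycloaddition of a sulfine (a thiocarbonyl oxide) to an alkene.

On the left stand two molecules. One of them, `[CH2:8]=[S+:5][O-:1]`, is the parent sulfine: the methylene carbon C8 is double-bonded to the sulfur S5, and the oxygen O1 sits on that sulfur. The drawing puts a formal plus charge on S5 and a formal minus charge on O1. The other, `C[C:6](C)=[CH:7]c1ccncc1`, is an alkene with its double bond between C6 and C7. C6 carries two methyl groups. C7 carries one hydrogen and a pyridine ring, attached through the ring carbon opposite the nitrogen. On the right stands one molecule, `CC1(C)CSO[C@H]1c1ccncc1`, drawn with no formal charges.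

Two bonds form. C8-C6 joins the methylene carbon of the sulfine to the carbon with the two methyl groups, and O1-C7 joins the sulfine oxygen to the carbon with the pyridine ring. C8-S5 drops to a single bond, and C6-C7 drops to a single bond. C6 is a quaternary carbon on the product side, and C7 is a stereocentre, drawn as one mirror form.

The geometries, the harmonic frequencies and the energies all come from one level, B3LYP-D3(BJ)/def2-SVP in the gas phase; in this class two molecules become one; each reaction energy is the difference between the separate, relaxed molecules of the two sides: what the product side has, less what the reactant side has. In electronic energy the reaction energy is -43.5 kcal/mol, with zero-point energy -38.6 kcal/mol: this step's correction comes to +4.9 kcal/mol. Every vibration keeps some energy even at absolute zero, its zero-point energy; where two molecules join, part of their translation and rotation turns into new vibrations, which add to the product side's zero-point energy. Across all classes, over 22,029 computed steps in which two molecules become one (none larger than 28 non-hydrogen atoms), +4.5 kcal/mol is the median correction, and from +3.4 kcal/mol to +5.6 kcal/mol lie four in five; so a step of no known class is estimated by its electronic reaction energy plus 4.5 kcal/mol, with 1.1 kcal/mol as the margin. That margin comes from the classes counted, most of them cycloadditions, and holds less often outside them. Among 512 counted steps of this class the median correction is +4.7 kcal/mol; +4.3 kcal/mol to +5.1 kcal/mol holds four in five; this step lies inside that range. On a further step of the class the estimate of the reaction energy with zero-point energy is its electronic reaction energy plus 4.7 kcal/mol, give or take 0.4 kcal/mol (how far that range reaches from its median); a margin here is on the correction alone, not on the reaction energy's own accuracy. Here the rule by the count of molecules yields -39.0 kcal/mol and the calculation -38.6 kcal/mol: a gap of 0.4 kcal/mol, inside that rule's margin of 1.1 kcal/mol. With the class known, -43.5 kcal/mol plus 4.7 kcal/mol comes to -38.8 kcal/mol, which leaves 0.2 kcal/mol to the computed -38.6 kcal/mol, inside the class's margin of 0.4 kcal/mol; the nearer estimate is the class's. The def2-SVP basis is too small for the bonds of oxidised sulfur. This step's electronic reaction energy is better taken from ωB97M-V/def2-TZVP, which on the same geometries gives -35.6 kcal/mol.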